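One methyl group becomes a hydroxymethyl group, and that is the single change between `CC1(C)C[C@:3]2(C)[N:2]=[N:1][C@H:6]1[N:7]=[N:5]2` and `C[C@]1(CO)C[C@:3]2(C)[N:2]=[N:1][C@H:6]1[N:7]=[N:5]2`. Let us draw what the two molecules share. C3 and C6 are bridgeheads, joined by three bridges of two atoms each: N5 and N7, N1 and N2, and a methylene bonded to a quaternary carbon. The step on the board is `CC1(C)C[C@@:3]2(C)[N:5]=[N:7][C@@H:6]1[N:1]=[N:2]2>>CC1(C)C[C:3](C)=[N:5][N:7]=[CH:6]1.[N:1]#[N:2]`. C3-N2 breaks and N1-C6 breaks, N1 and N2 leave as dinitrogen, and a six-membered ring remains. In that ring C3-N5 rises to a double bond, C6-N7 rises to a double bond, and N7-N5 drops to a single bond; outside it, N1-N2 rises to a triple bond.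

Now we place the change. The quaternary carbon carries the varied group and is bonded to C6, an atom that loses a bond. The group therefore sits next to a reacting atom, and C3 is at the other bridgehead. What does this one hydroxyl do to the barrier? Does anything show at N1-C6, beside the change? And at C3-N2?

We start with the energies. What follows is electronic energy at ωB97M-V/def2-TZVP on geometries from B3LYP-D3(BJ)/def2-SVP in the gas phase wherever nothing else is named, with each barrier counted from the reactant at its lowest located minimum. The methyl member has a barrier of 12.7 kcal/mol in electronic energy above the reactant at its lowest located minimum at ωB97M-V/def2-TZVP//B3LYP-D3(BJ)/def2-SVP in the gas phase for the methyl member. The hydroxymethyl member has a barrier of 13.7 kcal/mol in electronic energy above the reactant at its lowest located minimum at ωB97M-V/def2-TZVP//B3LYP-D3(BJ)/def2-SVP in the gas phase for the hydroxymethyl member. Set side by side, the barrier in electronic energy above the reactant at its lowest located minimum at ωB97M-V/def2-TZVP//B3LYP-D3(BJ)/def2-SVP in the gas phase of the hydroxymethyl member lies 1.1 kcal/mol above that of the methyl member.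

We turn to the transition states, with one note on bookkeeping: the bond orders are of Wiberg's kind, in the IAO basis, at B3LYP-D3(BJ)/def2-SVP. How do the two breaking bonds look in the methyl member? C3-N2 at the transition state of the methyl member, 1.85 Å, is longer than N1-C6, 1.79 Å. How far has each one come? C3-N2 and N1-C6 are about equally far along at the transition state of the methyl member. We ask the same two questions of the hydroxymethyl member. C3-N2 at the transition state of the hydroxymethyl member, 1.84 Å, is longer than N1-C6, 1.79 Å. In the calculation, at the transition state of the hydroxymethyl member, C3-N2 and N1-C6 are about equally far along. Now we read across the pair: the two members are about the same in the C3-N2 distance, the N1-C6 distance, the share of its change in bond order that C3-N2 has made and the share of its change in bond order that N1-C6 has made, all at the transition state.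

Where on the path does the saddle point stand? The transition state is central in both members. And where does each step end, with dinitrogen gone? The reaction energy in electronic energy between the separate, relaxed molecules of the two sides at ωB97M-V/def2-TZVP//B3LYP-D3(BJ)/def2-SVP in the gas phase for the hydroxymethyl member, -34.9 kcal/mol, is higher than that for the methyl member, -36.0 kcal/mol.

We write one more pair of barriers on the board. The barrier in electronic energy above the reactant at its lowest located minimum at B3LYP-D3(BJ)/def2-SVP in the gas phase for the hydroxymethyl member, 12.1 kcal/mol, is higher than that for the methyl member, 9.9 kcal/mol.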